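`C#[C:7][CH2:5][N:4](N=C)[CH3:1]`

Three groups sit on N4, the amine nitrogen of the formaldehyde hydrazone `C#[C:7][CH2:5][N:4]([CH3:1])N=C`: the methyl carbon C1, the methylene carbon C5, and a second nitrogen that carries a double bond to a methylene end. The step as drawn is `C#[C:7][CH2:5][N:4](N=C)[CH3:1]>>C=N[N+:4](=[CH2:1])[CH2-:5].C#[CH:7]`. By its class are meant the steps of two public data sets, computed anew, that share its pattern of bonds formed, broken and changed in order between the same elements. C5 links N4 to C7, the inner carbon of a terminal alkyne, so a single methylene stands between the nitrogen and the triple bond. C7 holds C5 and its triple bond and bears no hydrogen, while the other alkyne carbon bears a hydrogen of its own. C1 has three hydrogens, and H1 is one of them. N4 is the one heavy atom bonded to C1.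

Two bonds break in this step: C5-C7 and C1-H1. One new bond forms, C7-H1, so H1 passes from the methyl carbon to the alkyne carbon. The alkyne unit leaves as acetylene, `C#[CH:7]`, with its triple bond intact. At the saddle point the reacting atoms C1, N4, C5, C7 and H1 form a ring of five atoms. The fragment left behind is `C=N[N+:4](=[CH2:1])[CH2-:5]`. In it, C1-N4 rises to a double bond, and C1 now bears two hydrogens. N4 now bears a formal positive charge and C5 a formal negative charge, with C5 keeping its two hydrogens. The second nitrogen on N4 and its methylene end are drawn alike on both sides of the arrow.

The geometries come from B3LYP-D3(BJ)/def2-SVP; the barriers, electronic energies in the gas phase, count from the minimum at the reactant end of the path. From M06-2X/def2-TZVP to ωB97M-V/def2-TZVP this step's barrier goes from 75.4 kcal/mol to 76.8 kcal/mol: by +1.4 kcal/mol. Its class, 79 steps computed alike, has a median of +0.4 kcal/mol for that change, with eight of ten from -0.1 kcal/mol to +0.8 kcal/mol: this step lies over the upper end of that span. A small median move, +0.4 kcal/mol: what counts on a next step of this class computed alike is the allowance, 0.5 kcal/mol around the barrier at M06-2X/def2-TZVP with the median added: it held in eight of ten or more of these steps. On this step itself 75.4 kcal/mol with the median added gives 75.8 kcal/mol, 1.0 kcal/mol from the 76.8 kcal/mol at ωB97M-V/def2-TZVP: outside that allowance; with nothing added the two barriers lie 1.4 kcal/mol apart; this step is one of the 79 steps counted.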